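How high is the barrier of the step we have on the board? Here it is, as drawn: `O=c1c(-c2ccc3ccccc3c2)[c:5]([O-:4])c1=O.CNC(=O)[CH2:1][Cl:2]>>CNC(=O)[CH2:1][O:4][c:5]1c(-c2ccc3ccccc3c2)c(=O)c1=O.[Cl-:2]`. The drawing shows an SN2 attack on an alkyl halide by a semisquarate anion.

Let us read the structures slowly. The substrate has a four-membered ring that carries two carbonyl groups and a naphthyl group. O4 bears the formal negative charge and sits on C5, a ring atom between the carbon with the naphthyl group and one of the carbonyl carbons. In the chloroacetamide, C1 is a methylene carbon with Cl2 on it, and it stands next to the amide carbonyl; the amide nitrogen carries a methyl group. As drawn, the new bond O4-C1 forms and C1-Cl2 breaks. On the left the negative charge stands on the substrate, on the right on the chloride.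

That leaves us with questions. At the saddle point, how far has Cl2 gone from C1, and how close has O4 come? For Cl2, the calculation finds C1-Cl2 measuring 1.79 Å at the reactant end, and C1-Cl2 at 2.41 Å in the transition structure. For the new bond we find O4-C1 measuring 1.86 Å in the transition structure, and O4-C1 at 1.45 Å at the product end of the path.

What bond orders go with those lengths? For this part of the board, bond orders (Wiberg) and charges are from GFN2-xTB. The saddle point has a bond order of 0.45 for O4-C1 in the transition state and a bond order of 0.36 for C1-Cl2. And what of C5-O4, the bond that holds O4 on the ring? The optimised structure has a bond order of 1.45 for C5-O4.

Which partner gives electrons, and which receives them? The substrate has given up charge at the saddle point, and the chloroacetamide has taken up charge at the transition state.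

Now we come back to our opening question. Structures and energies stem from a neural network potential named OrbMol v2. For the energies, gas-phase free energy (1 atm, 298 K, Grimme's treatment of low modes) is meant, counted from the separate molecules, except where stated. The step on our board has a barrier that comes to 27.1 kcal/mol. And where do the products stand? The step closes with a reaction energy that comes to 29.9 kcal/mol between the separated, relaxed molecules of both sides. One starting conformer stands behind the barrier. The potential approximates ωB97M-V in def2-TZVPD.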